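What can be read off the drawing before anything else? The diene `Br[C:8]([CH:7]=[CH2:3])=[CH2:2]` carries its bromine on C8, one of its two inner carbons, and C8 is bonded to the methylene end C2. The other inner carbon, C7, holds a hydrogen and is bonded to the methylene end C3. The dienophile `COC(=O)[C:4](CO)=[CH2:1]` has a bare methylene end at C1, while C4 carries both the ester group and the hydroxymethyl group.

What has to happen is plain as well. Two bonds form between the ends of the diene and the ends of the dienophile, and a six-membered ring closes. In every path C7-C8 rises to a double bond, while C3-C7, C8-C2 and C4-C1 each drop to a single bond. Which end meets which? In the para paths C2 meets C1 and C3 meets C4. The exo para path runs `Br[C:8]([CH:7]=[CH2:3])=[CH2:2].COC(=O)[C:4](CO)=[CH2:1]>>COC(=O)[C@@:4]1(CO)[CH2:3][CH:7]=[C:8](Br)[CH2:2][CH2:1]1`. In the meta paths C3 meets C1 and C2 meets C4. The endo meta path runs `Br[C:8]([CH:7]=[CH2:3])=[CH2:2].COC(=O)[C:4](CO)=[CH2:1]>>COC(=O)[C@@:4]1(CO)[CH2:2][C:8](Br)=[CH:7][CH2:3][CH2:1]1`. Each pairing comes in two shapes, named for the methoxycarbonyl group: endo when it points towards the diene's two inner carbons, exo when it points away from them. That gives four paths from one pair of molecules.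

What could one expect from these structures alone? The forecaster reasoned that C1 would be the electron-poor, reactive end of the dienophile. It reasoned that the bromine on C8 would give C2 the larger coefficient in the filled orbital of the diene. The forecaster expected that joining C2 to C1 and C3 to C4 would be the best electronic match and that the meta paths would be slower. The forecaster argued that the pi system of the ester group could interact with the diene orbitals. The forecaster expected that endo would lie below exo within each pairing and that the choice of pairing would matter more than the choice of shape.

Energies enter at this point: the level is ωB97M-V/def2-TZVP//B3LYP-D3(BJ)/def2-SVP in the gas phase, the energies are given in electronic energy and a barrier is counted from the separated molecules, unless something else is named. On the sequence of the four paths, the blind forecast that the barriers would rise in the order the endo para path, the exo para path, the endo meta path and the exo meta path stays open: the calculation does not settle it: in rising order of the barrier in electronic energy above the separated molecules at ωB97M-V/def2-TZVP//B3LYP-D3(BJ)/def2-SVP in the gas phase: the exo para path, 17.1 kcal/mol, and the endo meta path, 17.8 kcal/mol, and the endo para path, 17.8 kcal/mol, and the exo meta path, 17.9 kcal/mol, about the same.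

How much separates the two para shapes? The barrier in electronic energy above the separated molecules at ωB97M-V/def2-TZVP//B3LYP-D3(BJ)/def2-SVP in the gas phase of the endo para path and that of the exo para path lie 0.7 kcal/mol apart, which counts as about the same. The exo para path and the endo para path lie too close to name a winner. And across the pairings? The barrier in electronic energy above the separated molecules at ωB97M-V/def2-TZVP//B3LYP-D3(BJ)/def2-SVP in the gas phase of the exo para path and that of the endo meta path lie 0.7 kcal/mol apart, which counts as about the same. The series as a whole has a range of 0.8 kcal/mol between the lowest and the highest value of the barrier in electronic energy above the separated molecules at ωB97M-V/def2-TZVP//B3LYP-D3(BJ)/def2-SVP in the gas phase in the series. And the products? In rising order of the reaction energy in electronic energy between the separate, relaxed molecules of the two sides at ωB97M-V/def2-TZVP//B3LYP-D3(BJ)/def2-SVP in the gas phase: the endo para path, -49.0 kcal/mol, and the exo para path, -49.0 kcal/mol, and the endo meta path, -48.9 kcal/mol, and the exo meta path, -48.9 kcal/mol, about the same.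

Barriers leave open what each transition state looks like. What has to be known next is how far each new bond has come. On the terms used from here, the bond orders are of Wiberg's kind, in the IAO basis and the charges are IAO charges, at B3LYP-D3(BJ)/def2-SVP. The transition state is early in all four paths.

Where does each path stand? The optimised structure of the exo para path has 2.52 Å for C3-C4 and 2.10 Å for C2-C1 at the transition state of the exo para path. At the transition state of the exo para path, C3-C4 is less advanced than C2-C1. The endo para path shows 2.56 Å for C3-C4 and 2.07 Å for C2-C1 at the transition state of the endo para path. At the transition state of the endo para path, C3-C4 is less advanced than C2-C1.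

The meta paths pair the atoms the other way, and the same question applies. The endo meta path has 2.10 Å for C3-C1 and 2.49 Å for C2-C4 at the transition state of the endo meta path. At the transition state of the endo meta path, C3-C1 is further along than C2-C4. For the exo meta path, C3-C1 at the transition state of the exo meta path, 2.12 Å, is shorter than C2-C4, 2.48 Å. At the transition state of the exo meta path, C2-C4 is less advanced than C3-C1.

What do the two ends of the dienophile carry at these saddle points? The exo para path has a charge of -0.08 e on C4 at the transition state of the exo para path and a charge of -0.24 e on C1. The exo meta path has a charge of -0.07 e on C4 at the transition state of the exo meta path and a charge of -0.24 e on C1.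

One more check remains: what does the geometry's own level give for the four paths? The calculation has a barrier of 8.7 kcal/mol in electronic energy above the separated molecules at B3LYP-D3(BJ)/def2-SVP in the gas phase on the exo para path. Beside it stands a barrier of 9.0 kcal/mol in electronic energy above the separated molecules at B3LYP-D3(BJ)/def2-SVP in the gas phase on the endo para path. The meta pairing comes to a barrier of 8.9 kcal/mol in electronic energy above the separated molecules at B3LYP-D3(BJ)/def2-SVP in the gas phase on the endo meta path. Its other shape shows a barrier of 9.6 kcal/mol in electronic energy above the separated molecules at B3LYP-D3(BJ)/def2-SVP in the gas phase on the exo meta path.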